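`C[C:1]#[N+:2][N-:5]c1ccccc1.CO[CH:4]=[CH2:8]`

Which carbon of the alkene ends up bonded to N5, the one that bears the methoxy group or the methylene end?

Begin with what is drawn. The first molecule is `C[C:1]#[N+:2][N-:5]c1ccccc1`: a methyl group sits on C1, a triple bond joins C1 to N2, and N5 bears a phenyl group. N2 carries the formal positive charge and N5 the formal negative one. The second molecule is `CO[CH:4]=[CH2:8]`, with the methoxy group on C4 and the methylene end at C8.

Each of the two alkene carbons has to find a partner, and there are two ways to pair them. On the substituted carbon at carbon path, C4 goes to C1, as drawn here: `C[C:1]#[N+:2][N-:5]c1ccccc1.CO[CH:4]=[CH2:8]>>CO[C@@H:4]1[C:1](C)=[N:2][N:5](c2ccccc2)[CH2:8]1`. C1-C4 forms and N5-C8 forms. On the substituted carbon at nitrogen path, C4 goes to N5 instead, as drawn here: `C[C:1]#[N+:2][N-:5]c1ccccc1.CO[CH:4]=[CH2:8]>>CO[C@@H:4]1[N:5](c2ccccc2)[N:2]=[C:1](C)[CH2:8]1`. C1-C8 forms and N5-C4 forms. In both, C4-C8 drops to a single bond and C1-N2 drops to a double bond. Both products hold a five-membered ring, and they differ in where the methoxy-bearing carbon stands in that ring.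

The drawings stop there. What has to be known next? How far the new bonds have come at each saddle point, how high each saddle point stands, and in what respects the two saddle points differ.

The bonds come up for inspection now, and with them the atoms. Charges are IAO charges and bond orders are Wiberg bond orders in the IAO basis, at B3LYP-D3(BJ)/def2-SVP.

How far has the substituted carbon at carbon path come when it reaches its transition state? The two forming bonds have made 27% of their change in bond order on average at the transition state of the substituted carbon at carbon path. The same question goes to the rival path, where the reacting atoms form a ring of five atoms at the transition state. The two forming bonds have made 19% of their change in bond order on average at the transition state of the substituted carbon at nitrogen path. Does either saddle point stand close to the product? The transition state is early in both paths.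

Progress along a path is one matter and height is another, and height is the next thing to establish. Energies are given in electronic energy at ωB97M-V/def2-TZVP//B3LYP-D3(BJ)/def2-SVP in the gas phase and a barrier is counted from the separated molecules, unless something else is named. Set side by side, from the substituted carbon at nitrogen path to the substituted carbon at carbon path the barrier in electronic energy above the separated molecules at ωB97M-V/def2-TZVP//B3LYP-D3(BJ)/def2-SVP in the gas phase goes up by 2.7 kcal/mol, from 6.8 kcal/mol to 9.5 kcal/mol. In the calculation, the substituted carbon at nitrogen path is favoured over the substituted carbon at carbon path, of the paths computed.

A gap is a single number and leaves its source open, so the sceptic goes back to the two saddle points and asks one thing at a time. Do the two forming bonds keep pace with each other to the same degree on both paths? The synchronicity at the transition state of the substituted carbon at nitrogen path, 0.74, is smaller than that at the transition state of the substituted carbon at carbon path, 0.88.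

What of the charges on the atoms that take new bonds? Look at C1 to begin with. The charge on C1 at the transition state of the substituted carbon at nitrogen path, 0.06 e, and that at the transition state of the substituted carbon at carbon path, 0.06 e, are about the same. Then comes N5, which takes a new bond on either path. The charge on N5 at the transition state of the substituted carbon at nitrogen path, -0.25 e, is more negative than that at the transition state of the substituted carbon at carbon path, -0.22 e.

The alkene carbons remain to be inspected, and each path pairs them the opposite way round. The substituted carbon at nitrogen path shows 0.10 e on C4 at the transition state of the substituted carbon at nitrogen path beside -0.40 e on C8. The substituted carbon at carbon path shows 0.04 e on C4 at the transition state of the substituted carbon at carbon path beside -0.34 e on C8.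

What about the far end of each path? The two rings are different molecules, each with its own energy. The reaction energy in electronic energy between the separate, relaxed molecules of the two sides at ωB97M-V/def2-TZVP//B3LYP-D3(BJ)/def2-SVP in the gas phase on the substituted carbon at carbon path, -64.2 kcal/mol, is higher than that on the substituted carbon at nitrogen path, -70.2 kcal/mol.

One question is left for the sceptic: how do the two barriers stand at the level that supplied the geometries? The barrier in electronic energy above the separated molecules at B3LYP-D3(BJ)/def2-SVP in the gas phase on the substituted carbon at nitrogen path, 2.7 kcal/mol, is lower than that on the substituted carbon at carbon path, 5.4 kcal/mol.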